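`CC[C:2]#[N+:8][N-:4]C.C[C:7]#[C:9]CO>>CC[c:2]1[n:8][n:4](C)[c:9](CO)[c:7]1C`

`CC[C:2]#[N+:8][N-:4]C.CS[C:9]#[C:7]C>>CC[c:2]1[n:8][n:4](C)[c:9](SC)[c:7]1C`

The two reactions shown share their class: either one, taken from left to right as drawn, is a 1,3-dipolar cycloaddition of a nitrile imine to an alkyne.

The hydroxymethyl member and the methylthio member start from the same nitrile imine: an ethyl group on C2, a triple bond from C2 to N8, a positive charge on N8, a negative charge on N4, and a methyl group on N4. The partner on the left-hand side is in each case an alkyne with the triple bond C7-C9 and a methyl group on C7. On the right-hand side stands one molecule in each case, built on a ring of five atoms: C2, N8, N4, C9 and C7. Two bonds are new there, for both members alike: C2-C7 forms and N4-C9 forms, and these close the ring. The triple bonds C2-N8 and C7-C9 are gone; each stands on the right as a bond of the ring. The formal charges on N8 and N4 are gone as well. The one group that is changed is the group on C9: hydroxymethyl, joined through its carbon, in the one member, and methylthio, joined through its sulfur, in the other. C9 is itself one of the atoms whose bonds change, and the group stands directly on it on both sides: on the alkyne carbon at the left, on the ring carbon next to N4 and C7 at the right.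

In the solvent model no structure is relaxed again: reactants and products stand as optimised in the gas phase; a difference of 1.0 kcal/mol or less is too close to call; above that, the lower reaction energy is the more negative or less positive one; neither the kind of energy nor the level changes: each number is an electronic reaction energy at B3LYP-D3(BJ)/def2-SVP; both reaction energies are defined alike: the difference between the separate, relaxed molecules of the two sides, with the left-hand side subtracted.

For the reaction energy in the gas phase the calculation returns -111.0 kcal/mol for the hydroxymethyl member and -110.1 kcal/mol for the methylthio member, 0.9 kcal/mol from each other: no lower member is named.

In a conductor-like polarizable continuum model of toluene the reaction energy of the hydroxymethyl member is -109.6 kcal/mol and that of the methylthio member -108.5 kcal/mol; the hydroxymethyl member's reaction energy is the lower of the two, by 1.1 kcal/mol.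

Subtracting the hydroxymethyl member's reaction energy from the methylthio member's gives the energy of a formal exchange: the methylthio member's reaction forwards, the hydroxymethyl member's backwards.

On going from the gas phase to the conductor-like model of toluene the reaction energy of the hydroxymethyl member shifts by +1.4 kcal/mol, the one of the methylthio member by +1.6 kcal/mol; the difference was +0.9 kcal/mol and becomes +1.1 kcal/mol: a change of 0.2 kcal/mol.

The count for this class covers 190 pairs built from 199 reactions: one reaction energy shifts by 0.8 kcal/mol and a pair's difference by 0.3 kcal/mol (median sizes); in eight pairs out of ten the difference changes by 0.7 kcal/mol at most; a lower member is named in the gas phase in 136 pairs; in the conductor-like model of toluene that member stays lower in 126, gives way in none, and the call is too close in 10; this pair was itself counted for the class.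

If a further pair from the class is to be judged, no correction is applied: the difference in the gas phase is taken over in the conductor-like model of toluene, and eight times out of ten that misses by 0.7 kcal/mol or less; the lower member stays the lower in 126 of 136 pairs that can be ranked; a difference changes by 0.3 kcal/mol in the median, a reaction energy on its own shifts by 0.8 kcal/mol: at least twice as much; agreement between the two settings is counted; the accuracy of the continuum model is a separate matter.

This pair's own difference changes by 0.2 kcal/mol between the two settings, within the rule's 0.7 kcal/mol; and a ranking is possible in the conductor-like model of toluene (the hydroxymethyl member lower) but not in the gas phase.

How often such an estimate holds was counted on some computed cases of the class; for further cases it may hold less often.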